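I start at the reactant end, where every bond is still as drawn. The reaction is `Fc1ccccc1[C:7]#[N+:4][CH2-:8].[CH2:9]=[O:2]>>Fc1ccccc1[C:7]1=[N:4][CH2:8][O:2][CH2:9]1`. I read the left partner from the ring outward. A benzene ring carries a fluorine next to the point of attachment, and at that point sits C7. C7 is joined to N4 by a triple bond. N4 bears the formal plus charge. N4 is joined by a single bond to C8, a methylene end with the formal minus charge. The other partner is plain: C9 is a methylene carbon with a double bond to O2.

Now the product as drawn. It holds a five-membered ring. I trace that ring atom by atom: C7, N4, C8, O2, C9, and back to C7. The double bond of the ring runs from C7 to N4, and O2 sits between C8 and C9. C8 and C9 each carry two hydrogens on both sides of the arrow. The fluorinated ring stays on C7. The formal charges of the left partner are gone from the drawing. So two bonds form, C7-C9 and C8-O2. C9-O2 drops to a single bond.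

As drawn, from left to right, this step is a 1,3-dipolar cycloaddition of a nitrile ylide to a carbonyl group.

I fix my terms now. By bond order is meant the Wiberg bond order in the IAO basis. The setting, unless another is named: electronic energy, B3LYP-D3(BJ)/def2-SVP, the gas phase, with a barrier measured from the complex of the two partners.

I watch two pairs of atoms along the path: C7 with C9, and C8 with O2. Once 24% of the stretch of the path in which the bonds change lies behind, the electronic energy at B3LYP-D3(BJ)/def2-SVP in the gas phase has come to 1.6 kcal/mol above the complex of the two partners; C7-C9 measures 2.23 Å (bond order 0.29), C8-O2 measures 2.62 Å (0.11).

Where does the transition state lie? The transition state comes at 35% of the stretch of the path in which the bonds change.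

How high does the saddle point stand? The calculation finds a 1.8 kcal/mol barrier at B3LYP-D3(BJ)/def2-SVP in the gas phase, in electronic energy, above the complex of the two partners. Right beside it stands a 2.2 kcal/mol barrier at ωB97M-V/def2-TZVP//B3LYP-D3(BJ)/def2-SVP in the gas phase, in electronic energy, above the complex of the two partners.

How far have the two forming bonds come at that saddle point? At the transition state the two forming bonds stand, on average, at 21% of their change in bond order; under 40% counts as early and over 60% as late, so it is early; the per cent of the stretch measures something else, the place on the way. Along the path the bonds change in one stage.

Where do C7, C9, C8 and O2 stand as the stretch nears its close? Once 99% of the stretch of the path in which the bonds change lies behind, the electronic energy at B3LYP-D3(BJ)/def2-SVP in the gas phase has come to 44.0 kcal/mol below the complex of the two partners; C7-C9 measures 1.57 Å (bond order 0.97), C8-O2 measures 1.58 Å (0.86). At 99% of that stretch the path is not yet at its end: the energy there lies 7.7 kcal/mol above the minimum at the product end of the path. The step as a whole comes to a -51.7 kcal/mol reaction energy at B3LYP-D3(BJ)/def2-SVP in the gas phase, in electronic energy, between the minima at the two ends of the path. For steps of this kind the more reliable ωB97M-V/def2-TZVP puts the reaction energy about 7 kcal/mol lower than B3LYP-D3(BJ)/def2-SVP does, which would make it about -59 kcal/mol for this step.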